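The four-membered ring of `CO[C@@H:2]1[CH:7]=[C:4](c2ccccn2)[C:6]1=O` has a methoxy group and a hydrogen on C2, a hydrogen on C7, a pyridine ring on C4, joined through the carbon next to its nitrogen, and a carbonyl oxygen on C6. On the other side stands `CO/[CH:2]=[CH:7]/[C:4](c1ccccn1)=[C:6]=O`, an open chain in which the methoxy group stays on C2 and the pyridine ring stays on C4. Set the two drawings side by side, atom by atom, and the changes can be listed. C6-C2 breaks. C6-C4 rises to a double bond, C7-C2 rises to a double bond, and C4-C7 drops to a single bond. As drawn, from left to right, this step is an electrocyclic ring opening of a cyclobutenone to a vinylketene.

A sceptic asks next where the geometries come from. The saddle point and the minima on both sides were optimised at B3LYP-D3(BJ)/def2-SVP, and ωB97X-D/def2-SVP and ωB97X-D/6-311+G(d,p) are single points on those geometries. Three questions remain open. How high is the barrier at each of these levels? How large is the reaction energy at each? And how far does each single point stand from the geometry's own level?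

Energies are given in electronic energy at B3LYP-D3(BJ)/def2-SVP in the gas phase, unless something else is named, and a barrier is counted from the reactant at its lowest located minimum. The ring opening has to pass a barrier in electronic energy above the reactant at its lowest located minimum at B3LYP-D3(BJ)/def2-SVP in the gas phase that comes to 20.9 kcal/mol. For the same saddle point and the same minima, the calculation then has a barrier in electronic energy above the reactant at its lowest located minimum at ωB97X-D/def2-SVP//B3LYP-D3(BJ)/def2-SVP in the gas phase that comes to 25.7 kcal/mol. The single point with the other basis set brings a barrier in electronic energy above the reactant at its lowest located minimum at ωB97X-D/6-311+G(d,p)//B3LYP-D3(BJ)/def2-SVP in the gas phase that comes to 25.2 kcal/mol.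

What separates the closed ring from the open chain once both have relaxed? The computed answer is a -6.8 kcal/mol reaction energy in electronic energy between the separate, relaxed molecules of the two sides at B3LYP-D3(BJ)/def2-SVP in the gas phase. The next single point yields a -2.9 kcal/mol reaction energy in electronic energy between the separate, relaxed molecules of the two sides at ωB97X-D/def2-SVP//B3LYP-D3(BJ)/def2-SVP in the gas phase. The last one yields a -3.0 kcal/mol reaction energy in electronic energy between the separate, relaxed molecules of the two sides at ωB97X-D/6-311+G(d,p)//B3LYP-D3(BJ)/def2-SVP in the gas phase.

A sceptic still wants each barrier set against the geometry's own, one single point at a time. Going from B3LYP-D3(BJ)/def2-SVP to ωB97X-D/def2-SVP//B3LYP-D3(BJ)/def2-SVP, in electronic energy in the gas phase, raises the barrier, counted from the reactant at its lowest located minimum, by 4.7 kcal/mol. For the other single point, going from B3LYP-D3(BJ)/def2-SVP to ωB97X-D/6-311+G(d,p)//B3LYP-D3(BJ)/def2-SVP, in electronic energy in the gas phase, raises the barrier, counted from the reactant at its lowest located minimum, by 4.3 kcal/mol.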